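`CC(C)[C:2]#[N+:7][O-:8].CC[C:6]#[C:1]C>>CC[c:6]1[c:2](C(C)C)[n:7][o:8][c:1]1C`

`Cl[C:2]#[N+:7][O-:8].CC[C:6]#[C:1]C>>CC[c:6]1[c:2](Cl)[n:7][o:8][c:1]1C`

The two reactions shown share their class: either one, taken from left to right as drawn, is a 1,3-dipolar cycloaddition of a nitrile oxide to an alkyne.

The alkyne is common to the isopropyl member and the chloro member: on the left-hand side of each stands the triple bond C6-C1, with an ethyl group on C6 and a methyl group on C1. Beside it stands a nitrile oxide, in which C2 is triple-bonded to N7 and N7 is bonded to O8, with a formal plus charge on N7 and a formal minus charge on O8. The right-hand side of each reaction is one molecule, with a ring of five atoms: C2, C6, C1, O8 and N7. Two bonds form, C2-C6 and O8-C1, and these close the ring. The triple bonds C2-N7 and C6-C1 are gone, and each of these atom pairs is now joined by a ring bond. The formal charges on N7 and O8 are gone as well. The one group that is changed sits on C2: an isopropyl group in the isopropyl member, a chlorine atom in the chloro member. On the left-hand side, the group stands directly on C2, an atom whose bonds change. On the right-hand side it stands on that same atom, now a ring atom between N7 and C6.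

For both members the reaction energy is taken between the separate, relaxed molecules of the two sides, right-hand side less left-hand side; lower means more negative or less positive, and a lower member is named only where the two differ by more than 1.0 kcal/mol; the level B3LYP-D3(BJ)/def2-SVP and the gas phase are common to the four reaction energies; the same structures, optimised at B3LYP-D3(BJ)/def2-SVP, are used for both kinds of energy, and the harmonic frequencies come from that level; the zero-point-corrected energy of a molecule is its electronic energy together with what its harmonic vibrations hold at absolute zero.

The isopropyl member has a reaction energy of -79.6 kcal/mol in electronic energy, the chloro member one of -91.5 kcal/mol: a difference of 11.9 kcal/mol, and the chloro member lies lower.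

In the zero-point-corrected energy the reaction energy of the isopropyl member is -75.1 kcal/mol and that of the chloro member -86.9 kcal/mol; the chloro member's reaction energy is the lower of the two, by 11.8 kcal/mol.

The difference, the chloro member's reaction energy less the isopropyl member's, is what a formal exchange would cost or give: the chloro member's reaction forwards together with the isopropyl member's backwards.

The isopropyl member's reaction energy shifts by +4.5 kcal/mol between electronic energy and the zero-point-corrected energy; the chloro member's shifts by +4.6 kcal/mol; that takes the difference from -11.9 kcal/mol to -11.8 kcal/mol: a change of 0.1 kcal/mol.

Within the class (245 counted pairs from 172 reactions), the median shift of a reaction energy is 4.8 kcal/mol in size, the median change of a difference 0.2 kcal/mol; eight in ten differences change by 0.4 kcal/mol or less; for the 156 pairs that can be ranked in electronic energy, the ranking in the zero-point-corrected energy is the same in 152, reversed in none and too close to call in 4; this pair was itself counted for the class.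

If a pair is a new one of this class, no correction is applied: the difference in electronic energy is taken over in the zero-point-corrected energy, and eight times out of ten that misses by 0.4 kcal/mol or less; the ranking is kept in 152 of 156 ranked pairs; one reaction energy alone shifts by 4.8 kcal/mol in the median, at least double the 0.2 kcal/mol of a difference; whether the harmonic treatment is right in itself, these counts do not say.

For this pair the rule is off by 0.1 kcal/mol, a miss within the 0.4 kcal/mol that covers eight pairs in ten; the chloro member stays the lower member, in electronic energy and in the zero-point-corrected energy.

How often such an estimate holds was counted on some computed cases of the class; for further cases it may hold less often.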